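A: Start from the groups around the reacting atoms in `CC(=O)N[C:7](COC/[CH:9]=[CH:8]/[CH:2]=[CH2:6])=[CH2:5]>>CC(=O)N[C@:7]12COC[C@H:9]1[CH:8]=[CH:2][CH2:6][CH2:5]2`. C7 carries the nitrogen of an acetamide group. It also carries a methylene that leads through the ether oxygen and a second methylene to C9. C5 is a bare methylene, joined to C7 by a double bond.

B: Now the other end of that chain.

A: C9 opens a conjugated diene that runs through C8 and C2 to C6, a bare methylene again. C9 bears the chain, and C8 and C2 each bear one hydrogen. The double bond between C8 and C9 is drawn trans. C9 and C6 are the outer atoms of the diene, and the inner atoms are C8 and C2.

B: Name the bonds that change.

A: Two bonds form, C6-C5 and C9-C7. C8-C9, C6-C2 and C5-C7 each drop to a single bond, and C2-C8 rises to a double bond.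

B: And the rings that result.

A: The product holds a six-membered carbocycle fused to a five-membered ring that contains the ether oxygen. C7 and C9 are the two fusion atoms, and both are stereocentres as drawn. The acetamide group stays on C7.

A: As drawn, from left to right, this step is an intramolecular Diels-Alder reaction.

B: Then name the terms of the calculation.

A: The level is B3LYP-D3(BJ)/def2-SVP in the gas phase, the energies are given in electronic energy and a barrier is counted from the minimum at the reactant end of the path, unless something else is named. Charges are IAO charges and bond orders are Wiberg bond orders in the IAO basis.

B: Look at the atoms C6, C5, C9 and C7.

A: At 4% of the stretch of the path in which the bonds change, the electronic energy at B3LYP-D3(BJ)/def2-SVP in the gas phase is 8.8 kcal/mol above the minimum at the reactant end of the path, with C6-C5 at 2.61 Å (bond order 0.08), C9-C7 at 2.69 Å (0.05).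

B: Where does the transition state lie?

A: 42% of the stretch of the path in which the bonds change lies before the transition state.

B: How high does it stand?

A: The climb comes out as a barrier of 18.2 kcal/mol above the minimum at the reactant end of the path, in electronic energy at B3LYP-D3(BJ)/def2-SVP in the gas phase. Beside it stands a barrier of 23.4 kcal/mol above the minimum at the reactant end of the path, in electronic energy at ωB97M-V/def2-TZVP//B3LYP-D3(BJ)/def2-SVP in the gas phase. The ring fusion at the transition state is cis.

B: How far have the two forming bonds changed there?

A: The two forming bonds have made 36% of their change in bond order at the transition state, on average: by that measure (under 40% early, over 60% late) it is early; where it lies on the way, in per cent of the stretch, is another measure. Along the path the bonds change in one stage.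

B: Where do C6-C5 and C9-C7 stand on the far side of the transition state?

A: At 97% of the stretch of the path in which the bonds change, the electronic energy at B3LYP-D3(BJ)/def2-SVP in the gas phase is 16.9 kcal/mol below the minimum at the reactant end of the path, with C6-C5 at 1.56 Å (bond order 0.98), C9-C7 at 1.79 Å (0.84). At 97% of that stretch the path is not yet at its end: the energy there lies 13.7 kcal/mol above the minimum at the product end of the path. The step has a -30.6 kcal/mol reaction energy between the minima at the two ends of the path, in electronic energy at B3LYP-D3(BJ)/def2-SVP in the gas phase.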